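`C[C@:8](c1ncco1)([CH2:4][CH:3]=[CH2:9])[CH:2]=[CH2:5]`

Six atoms make up the ring in which the bonds change: C8, C2, C5, C9, C3 and C4, in a chair shape at the saddle point.

The reactant is the diene `C[C@:8](c1ncco1)([CH2:4][CH:3]=[CH2:9])[CH:2]=[CH2:5]`. C8 is a saturated carbon with four different groups on it: a methyl group, an oxazole ring, an allyl arm running C4, C3, C9, and a vinyl group running C2, C5. The oxazole ring has five atoms and is attached through the carbon between its nitrogen and its oxygen. Note the difference between the two arms: the vinyl group is joined to C8 directly through its double-bond carbon C2, while the allyl arm reaches C8 through the methylene carbon C4. C9 and C5 are the two terminal methylene ends.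

Now the bonds. C9-C5 forms, joining those two ends, and C4-C8 breaks, cutting the allyl arm off C8. C3-C4 rises to a double bond and so does C8-C2, while C9-C3 and C2-C5 each drop to a single bond.

The product is `C/[C:8](c1ncco1)=[CH:2]\[CH2:5][CH2:9][CH:3]=[CH2:4]`. The methyl group and the oxazole ring both stay on C8, which is now a double-bond carbon and no longer a stereocentre. Its partner C2 keeps its one hydrogen. As drawn, the oxazole ring and C5 stand on opposite sides of that double bond. C5 and C9 are now the two methylene carbons of a saturated link, C3 carries that link, and C4 is the terminal methylene of a vinyl end. No bond of the oxazole ring changes.

As drawn, this reaction is a Cope rearrangement; a card of that class is counted over 32 such reactions that we have computed ourselves, each with a path that joins its two ends; all of them are computed here along the path that passes through a chair-shaped saddle point and forms the new stereogenic double bond in the (E) form, start from a 3,3-disubstituted 1,5-diene, and vary in the second group on the saturated carbon that bears a methyl group. The level is ωB97M-V/def2-TZVP//B3LYP-D3(BJ)/def2-SVP in the gas phase, the energies are electronic, and a barrier counts from the minimum at the reactant end of the path. From 33.5 kcal/mol to 37.9 kcal/mol run the middle eight tenths of the card's barriers; the median of all is 35.0 kcal/mol. With each member left out in turn, the median of the others misses its barrier by 1.7 kcal/mol on the mean and comes within two kcal/mol for 59% of them. Made without this reaction, the estimate is 35.2 kcal/mol. The barrier from the calculation itself is 34.1 kcal/mol. That lies inside the span of the card's middle eight tenths. The estimate missed by 1.1 kcal/mol, too high; that is smaller than the card's mean error of 1.7 kcal/mol. At the saddle point, C9-C5 measures 2.13 Å to 2.23 Å in eight of ten of the card's reactions, 2.19 Å by the card's estimate and 2.23 Å in the calculation; C4-C8 measures 2.11 Å to 2.17 Å in eight of ten of the card's reactions, 2.13 Å by the card's estimate and 2.17 Å in the calculation. As judged by how far its bonds have changed, the saddle point is central.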